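The step to read is this: `[Pd:4]([Br:5])([CH2:1][CH2:3]c1c2ccccc2c(CC[C@H]2C[C@@H](O)CC(=O)O2)cc1)<-[P:2](C)(C)C>>[PdH:4]<-1(<-[P:2](C)(C)C)(<-[CH:3](c2ccc(CC[C@@H]3OC(=O)C[C@@H](C3)O)c3c2cccc3)=[CH2:1]1)[Br:5]`. Start at the far end, the six-membered lactone ring, which carries a hydroxyl group on one carbon. From the ring carbon bonded to the ring oxygen, a two-carbon chain runs to a naphthalene. On the same ring of the naphthalene, opposite that chain, stands C3, which holds H3 and is bonded to C1, and C1 is bonded to Pd4. The step is the loss of a beta hydrogen from a palladium alkyl to the metal. In the starting complex Pd4 carries trimethylphosphine and bromide. The structures and energies were taken from a neural network potential, OrbMol v2. At the start H3 and C3 are held by Pd4 in an agostic contact, which the drawing does not show. By the drawing, Pd4-H3 forms, and C3-H3 breaks; C3 joins Pd4 as part of the bound alkene.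

The forecaster was given the kind of step, the drawing and a short note on the start, and no number. It reasoned that the start was already well along the path, with the stretched agostic contact in place, no ligand to lose and no rotation needed, so the barrier should be small. It took the bromide, a weak donor opposite the agostic hydrogen, to leave that hydrogen's site electron-hungry, which would hold that contact firmly and give the new hydride a comfortable place, while the tense pairing of C1 opposite P2, two strong donors, would ease as C1 became one end of a side-on alkene. It counted the naphthalene on C3 as a further help, weakening the breaking bond and letting the new alkene conjugate with the ring, with perhaps a slight hindrance to the side-on hold and almost no effect from the remote lactone chain. Even so, it judged that breaking a carbon-hydrogen bond cost more than the new metal-hydrogen bond and the alkene hold repaid in neutral palladium systems, and it forecast a mildly uphill step. It placed the saddle late in hydrogen transfer, with Pd4-H3 already almost a true hydride length and C3-H3 well stretched.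

The calculation answers this forecast point by point. On Pd4, C1 lies opposite P2 at the start and the former H3 opposite Br5 at the end, and no rearranged form was computed. OrbMol v2 approximates ωB97M-V/def2-TZVPD; a small network trained at that level on similar steps corrected its electronic energies. The electronic energies include no zero-point energy, and a hydrogen moves in this step. Counting starts at the starting form, with gas-phase electronic energy. The step makes a climb of 1.5 kcal/mol to the saddle point. One starting conformer underlies the barrier. On the barrier the forecaster said 6.0 kcal/mol, which is 4.5 kcal/mol too high. The step ends 3.2 kcal/mol below its start, and on end minus start the forecaster said 3.0 kcal/mol, which is 6.2 kcal/mol too high. In one direction, forward or back, the barrier lies near the method's error.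

The hydrogen transfer comes next. At the outset C3-H3 is 1.20 Å, at the top 1.63 Å, and for C3-H3 in the transition structure the guess stood at 1.50 Å, 0.13 Å too short. Pd4-H3 passes from 1.57 Å at the top to 1.53 Å at the finish, and for Pd4-H3 in the transition state the guess was 1.61 Å, 0.04 Å too long. The alkene carbons and the other ligands complete the picture. Pd4-C3 is 2.29 Å at the outset and 2.26 Å at the top. At the top Pd4-C1 is 2.13 Å; it is 2.02 Å at the outset and 2.31 Å at the finish. C1-C3 is 1.49 Å at the outset, 1.41 Å at the top and 1.36 Å at the finish. At the top Pd4-P2 is 2.31 Å; it is 2.36 Å at the outset and 2.24 Å at the finish. Pd4-Br5 is 2.45 Å at the outset, 2.51 Å at the top and 2.55 Å at the finish. The angle P2-Pd4-H3 is 93° at the top and 80° at the finish. The earlier and later steps of the cycle were not computed.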